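Let us start with what the board shows. Our diazo compound is `C=C[C:1](C(=O)OC)=[N+:9]=[N-:3]`: C1 carries a vinyl group and an ester group, the chain runs on through N9 to N3, and N3 has no substituent at all. Our alkyne is `CCOC[C:2]#[CH:7]`: C7 is the terminal carbon with its hydrogen, and C2 carries a methylene group with an ethoxy group on it. Each molecule thus brings one bare end and one substituted end.

We join the two ends of the chain to the two ends of the triple bond, and there are two ways of doing that. One way is the substituted carbon at nitrogen path, `C=C[C:1](C(=O)OC)=[N+:9]=[N-:3].CCOC[C:2]#[CH:7]>>C=C[C@@:1]1(C(=O)OC)[N:9]=[N:3][C:2](COCC)=[CH:7]1`. Here C1-C7 forms and N3-C2 forms, and we arrive at `C=C[C@]1(C(=O)OC)C=C(COCC)N=N1`. The other way turns the alkyne end for end: the substituted carbon at carbon path, `C=C[C:1](C(=O)OC)=[N+:9]=[N-:3].CCOC[C:2]#[CH:7]>>C=C[C@:1]1(C(=O)OC)[N:9]=[N:3][CH:7]=[C:2]1COCC`. Here C1-C2 forms and N3-C7 forms, and we arrive at `C=C[C@:1]1(C(=O)OC)[N:9]=[N:3][CH:7]=[C:2]1COCC`. Two bonds form on each path, and each product is a ring of five atoms. As drawn, C1-N9 drops to a single bond and C2-C7 drops to a double bond on both paths. In the one ring the ether arm sits on the carbon bonded to N3, in the other on the carbon bonded to C1.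

What would one expect from the structures alone? The forecaster reasoned that C1 would keep the larger coefficient in the occupied frontier orbital, and that N3 would be the more electrophilic end. It thought that the ether arm would act essentially as an alkyl substituent. It reasoned that any polarization of the alkyne would make C7 slightly the more electrophilic carbon. The forecaster judged that pairing C1 with C7 and N3 with C2 would be the electronically favoured match. It argued that a new C1-C2 bond would push the ether arm against the vinyl and ester groups. It thought that bare N3 would take the substituted carbon with no such trouble. The forecaster expected that the substituted carbon at nitrogen path would have the lower barrier.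

Unless the sentence names something else, read every energy as electronic energy at ωB97M-V/def2-TZVP on geometries from B3LYP-D3(BJ)/def2-SVP in the gas phase and every barrier as measured from the separated molecules. The blind forecast that the substituted carbon at nitrogen path would have the lower barrier does not hold: the barrier in electronic energy above the separated molecules at ωB97M-V/def2-TZVP//B3LYP-D3(BJ)/def2-SVP in the gas phase on the substituted carbon at nitrogen path, 19.4 kcal/mol, and that on the substituted carbon at carbon path, 20.0 kcal/mol, are about the same. Put as a gap, the barrier in electronic energy above the separated molecules at ωB97M-V/def2-TZVP//B3LYP-D3(BJ)/def2-SVP in the gas phase of the substituted carbon at carbon path and that of the substituted carbon at nitrogen path lie 0.6 kcal/mol apart, which counts as about the same. The substituted carbon at nitrogen path and the substituted carbon at carbon path lie too close to name a winner.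

What do the two transition states look like? In both, the reacting atoms form a ring of five atoms, and in both the non-reacting carbonyl group on C1 is s-trans, with its oxygen on the side of its bond to C1 away from the double bond C1-N9. And where along the way do they stand? The transition state is early in both paths.

We fix our terms before we compare the atoms: by bond order is meant the Wiberg bond order in the IAO basis, by charge the IAO charge, at B3LYP-D3(BJ)/def2-SVP. Setting the two saddle points side by side, the two paths are about the same in the mean share of their change in bond order that the two forming bonds have made, the charge on C1 and the synchronicity, all at the transition state.

The paths differ in which alkyne carbon bonds to N3, and we can read the charges atom by atom. Where N3 meets C2, we find a charge of -0.06 e on N3 at the transition state of the substituted carbon at nitrogen path, a charge of -0.23 e on C7 and a charge of -0.06 e on C2. Where N3 meets C7, we find a charge of -0.04 e on N3 at the transition state of the substituted carbon at carbon path, a charge of -0.06 e on C2 and a charge of -0.22 e on C7.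

Now the two rings at the close of the reaction: the reaction energy in electronic energy between the separate, relaxed molecules of the two sides at ωB97M-V/def2-TZVP//B3LYP-D3(BJ)/def2-SVP in the gas phase on the substituted carbon at nitrogen path, -43.3 kcal/mol, and that on the substituted carbon at carbon path, -44.1 kcal/mol, are about the same. Read with the energies of the geometry optimisation, the barrier in electronic energy above the separated molecules at B3LYP-D3(BJ)/def2-SVP in the gas phase on the substituted carbon at carbon path, 14.3 kcal/mol, is lower than that on the substituted carbon at nitrogen path, 15.4 kcal/mol.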